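Every bond, both stereocentres and the two ring substituents stay the same on both sides of this step. The molecule is this: `[C@H:6]1([C:1](=O)Nc2ccc(cc2)Cl)[C@@H:4]([NH:8]S(=O)(c2ccc(cc2)Br)=O)[CH2:5][CH2:3][CH2:7][CH2:2]1` The moving part is the ring C6-C2-C7-C3-C5-C4, with the amide carbon C1 attached at C6 and the sulfonamide nitrogen N8 attached at C4. What happens here is a cyclohexane ring moving out of its chair. The substituents end in aryl rings, a para-bromophenyl group on the sulfonyl sulfur and a para-chlorophenyl group on the amide nitrogen. The origin of both geometries and energies is OrbMol v2 (a neural network potential).

The forecaster took the parent cyclohexane as the baseline and asked how the two neighbouring groups shifted its crest and its twist-boat. The axial sulfonamide nitrogen looked mildly crowded by the axial hydrogens across the ring, and its sulfonyl group had to turn outward, so leaving the chair seemed to release some strain and to make the twist form cheaper to reach. Against this, the forecaster saw the two gauche groups as able to form a hydrogen bond in the gas phase, from an amide or sulfonamide hydrogen to a carbonyl or sulfonyl oxygen. The crest appeared likely to compress the torsion between the groups, squeezing that contact and lifting the barrier a little. In the twist-boat the torsion could recover, the contact could survive, and the aryl rings might even stack better. The forecaster therefore judged that these effects roughly cancelled, leaving the barrier near the parent value and the end state a little below the parent's.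

The calculation follows the ring along one path from minimum to minimum. The potential mimics ωB97M-V with def2-TZVPD. In the chair, C1 on C6 is equatorial and N8 on C4 is axial. The path starts from this chair, which need not be the lower one. The ring sets out as a chair and ends as a twist-boat. Values are gas-phase electronic energy, measured from the starting minimum. The path crosses a saddle point 10.2 kcal/mol above the start. The barrier is that of a single starting conformer. For the barrier the guess came to 10.5 kcal/mol, 0.3 kcal/mol too high. The second minimum sits 5.6 kcal/mol above the first, which leaves a return barrier of 4.6 kcal/mol. For end minus start the guess stood at 4.8 kcal/mol, 0.8 kcal/mol too low. The total pucker of the ring reads 0.60 Å at the top, against 0.58 Å in the chair and 0.78 Å in the twist-boat. The other chair lies beyond this step and was left out.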